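The forecaster's first thought, on seeing the two structures, would be of a ring closure: four carbons of one molecule and two of the other should join into a ring of six. Let us put the molecules on the board as `Cl[C:2]([CH:7]=[CH2:9])=[CH2:3]` and `COC(=O)[C:8](SC)=[CH2:5]`, and name them: partner A is `[CH2:9]=[CH:7][C:2](=[CH2:3])Cl`, which bears C2, C3, C7 and C9, and partner B is `[CH2:5]=[C:8](SC)C(=O)OC`, which bears C5 and C8. From the drawing we read that the chlorine stands on C2, an inner carbon of the four-carbon unit. We also read that C8 bears both the ester group and the methylthio group. C5 is a plain methylene end, and C9 and C3 are methylene ends as well.

The forecaster reasoned that the chlorine would leave both ends of its molecule open to approach. It thought that the ester group would make C5 the reactive end of the double bond. The forecaster argued that the two groups on C8 should resist the approach of C3, and that the chlorine-bearing carbon next to C3 would add to this. The bond at the bare methylene end was expected to be the shorter of the two at the saddle point, and the one at C8 was expected to stay long. For the barrier, the forecaster reasoned that a doubly substituted carbon and the cost of bringing two molecules together should both count. The forecaster concluded that one long forming bond and few other changes of geometry would put the saddle point on the early side.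

Now we go to the calculation, geometry first. The reacting atoms form a ring of six atoms at the saddle point, endo and with the ester carbonyl group s-cis to the C5-C8 double bond, and the optimised structure has a C9-C5 distance of 1.98 Å at the transition state. On this distance, the forecast of 2.12 Å for C9-C5 came out 0.14 Å too long, which counts as a hit. Across the ring we find a C3-C8 distance of 2.66 Å. The forecast of 2.65 Å for C3-C8 came out 0.01 Å too short, which counts as a hit. The mode that carries the system over the top has a single imaginary frequency of 530i cm-1, and of the stretching of the two forming bonds in the imaginary mode, C9-C5 makes up 88%.

How far have the bonds come at that point? A word on the measures we use: the bond orders are of Wiberg's kind, in the IAO basis and the charges are IAO charges, at B3LYP-D3(BJ)/def2-SVP. In these terms C9-C5 has made 52% of its change in bond order at the transition state, while C3-C8 has made 20% of its change in bond order. Inside partner A we see C9-C7 with a bond order of 1.41 and C7-C2 with a bond order of 1.32. Taking both new bonds at once, on average the two forming bonds stand at 36% of their change in bond order. As to where the saddle point lies on the path, the blind forecast that the transition state would be early holds: the transition state is early.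

What remains is the height. Our convention, before any energy goes on the board: unless something else is named, an energy here is a free energy (low modes after Grimme, 1 M) at ωB97M-V/def2-TZVP on geometries from B3LYP-D3(BJ)/def2-SVP in the gas phase, and a barrier is counted from the separated molecules. We begin with the split into parts, where the 19.4 kcal/mol of electronic energy to distort partner A, the 10.8 kcal/mol of electronic energy to distort partner B and the electronic interaction energy of -18.4 kcal/mol between them add up to the barrier of 11.8 kcal/mol in electronic energy above the separated molecules at B3LYP-D3(BJ)/def2-SVP in the gas phase. The other end of the path comes with a -29.9 kcal/mol reaction energy in free energy (low modes after Grimme, 1 M) between the separate, relaxed molecules of the two sides at ωB97M-V/def2-TZVP//B3LYP-D3(BJ)/def2-SVP in the gas phase. For the climb itself the calculation finds a barrier of 33.8 kcal/mol in free energy (low modes after Grimme, 1 M) above the separated molecules at ωB97M-V/def2-TZVP//B3LYP-D3(BJ)/def2-SVP in the gas phase. Against that number, the blind forecast of 29.0 kcal/mol for the barrier in free energy (low modes after Grimme, 1 M) above the separated molecules at ωB97M-V/def2-TZVP//B3LYP-D3(BJ)/def2-SVP in the gas phase came out 4.8 kcal/mol too low.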